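What exactly is "the barrier" of this step, when one saddle point can be quoted with several numbers?

Look first at the groups on the reacting atoms in `COC(=O)[c:6]1c(=O)o[cH:2][cH:7][cH:5]1.C[CH:9]=[CH2:4]>>COC(=O)[C@@:6]12C(=O)O[C@@H:2]([CH:7]=[CH:5]1)[C@H:9](C)[CH2:4]2`. C6 carries the ester group and stands next to the lactone carbonyl, C2 stands next to the ring oxygen, C9 carries the methyl group, and C4 is a bare methylene end. C6-C4 and C2-C9 are the new bonds, C5-C7 rises to a double bond, and C4-C9, C5-C6 and C2-C7 drop to single bonds.

The step drawn here, read from left to right, is a Diels-Alder reaction of a 2-pyrone with an alkene.

The forecaster reasoned that the two carbonyl groups made the ring electron-poor and that the methyl group made propene slightly electron-rich. It expected the pyrone ring to give up some stabilization on the way. It expected the newly quaternary C6 to add a further cost. The forecaster judged that an unactivated alkene would keep the barrier up. For the overall energy, it expected two new sigma bonds in place of two pi bonds to release a great deal. It reasoned that the lost delocalization, the lost ester conjugation and the lactone bridge would take a part of that back. The forecaster concluded that the step would be moderately downhill.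

Now we fix the convention for the numbers. The setting, unless another is named: electronic energy, ωB97M-V/def2-TZVP//B3LYP-D3(BJ)/def2-SVP, the gas phase, with a barrier measured from the separated molecules. On that footing the saddle point has a 20.0 kcal/mol barrier at ωB97M-V/def2-TZVP//B3LYP-D3(BJ)/def2-SVP in the gas phase, in electronic energy, above the separated molecules. The blind forecast of 26.0 kcal/mol for the barrier in electronic energy above the separated molecules at ωB97M-V/def2-TZVP//B3LYP-D3(BJ)/def2-SVP in the gas phase was 6.0 kcal/mol too high.

Next comes the starting point of the count. The two partners can also sit in a complex at the reactant end of the path, and that minimum gives the saddle point a 24.8 kcal/mol barrier at ωB97M-V/def2-TZVP//B3LYP-D3(BJ)/def2-SVP in the gas phase, in electronic energy, above the complex of the two partners. The geometry's own level offers the same comparison of the two zeros. Counted from the complex of the two partners the barrier in electronic energy at B3LYP-D3(BJ)/def2-SVP in the gas phase is 6.6 kcal/mol higher than counted from the separated molecules. One caution: in a basis of this size each partner borrows the other's basis functions once the two are close, which lowers the complex and the transition state by a few kcal/mol against the separated molecules (basis-set superposition).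

Now keep the structures and change the method alone. Keeping the structures of the saddle point and of the minima on both sides as B3LYP-D3(BJ)/def2-SVP gave them, the barrier in electronic energy above the separated molecules in the gas phase is 15.8 kcal/mol at B3LYP-D3(BJ)/def2-SVP, 26.2 kcal/mol at B3LYP/6-31G(d), 19.6 kcal/mol at M06-2X/def2-TZVP, 13.1 kcal/mol at PBE0-D3(BJ)/def2-SVP and 20.0 kcal/mol at ωB97M-V/def2-TZVP. Set against the geometry's own level, going from B3LYP-D3(BJ)/def2-SVP to B3LYP/6-31G(d)//B3LYP-D3(BJ)/def2-SVP, in electronic energy in the gas phase, raises the barrier, counted from the separated molecules, by 10.4 kcal/mol. In the same comparison, going from B3LYP-D3(BJ)/def2-SVP to M06-2X/def2-TZVP//B3LYP-D3(BJ)/def2-SVP, in electronic energy in the gas phase, raises the barrier, counted from the separated molecules, by 3.8 kcal/mol. The third comparison is this one: going from B3LYP-D3(BJ)/def2-SVP to PBE0-D3(BJ)/def2-SVP//B3LYP-D3(BJ)/def2-SVP, in electronic energy in the gas phase, lowers the barrier, counted from the separated molecules, by 2.7 kcal/mol.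

Continuum solvent comes last. The barrier, counted from the separated molecules, moves by 0.4 kcal/mol on the way from the gas phase into a conductor-like polarizable continuum model of acetonitrile, at B3LYP-D3(BJ)/def2-SVP, in electronic energy: the two values count as about the same. Next, the barrier, counted from the separated molecules, moves by 0.1 kcal/mol on the way from the gas phase into the SMD (solvation model based on density) continuum model of acetonitrile, at B3LYP-D3(BJ)/def2-SVP, in electronic energy: the two values count as about the same. In the other solvent, the barrier, counted from the separated molecules, moves by 0.3 kcal/mol on the way from the gas phase into a conductor-like polarizable continuum model of toluene, at B3LYP-D3(BJ)/def2-SVP, in electronic energy: the two values count as about the same. Then, the barrier, counted from the separated molecules, moves by 0.3 kcal/mol on the way from the gas phase into the SMD (solvation model based on density) continuum model of toluene, at B3LYP-D3(BJ)/def2-SVP, in electronic energy: the two values count as about the same.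

That leaves where the step leads. The path has a reaction energy of -27.1 kcal/mol at ωB97M-V/def2-TZVP//B3LYP-D3(BJ)/def2-SVP in the gas phase, in electronic energy, between the minima at the two ends of the path. The geometry's own level has a reaction energy of -19.9 kcal/mol at B3LYP-D3(BJ)/def2-SVP in the gas phase, in electronic energy, between the minima at the two ends of the path. The two sides have a reaction energy of -32.0 kcal/mol at ωB97M-V/def2-TZVP//B3LYP-D3(BJ)/def2-SVP in the gas phase, in electronic energy, between the separate, relaxed molecules of the two sides. The blind forecast of -24.0 kcal/mol for the reaction energy in electronic energy between the separate, relaxed molecules of the two sides at ωB97M-V/def2-TZVP//B3LYP-D3(BJ)/def2-SVP in the gas phase was 8.0 kcal/mol too high.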